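The question is how high the barrier of the step `C[N:8]=[N+:6]=[N-:2].CC(C)C[C:4]#[CH:1]>>CC(C)C[c:4]1[n:2][n:6][n:8](C)[cH:1]1` stands, and what that number depends on. The azide `C[N:8]=[N+:6]=[N-:2]` carries a methyl group on N8, which is joined to N6, and N6 is joined to the terminal N2. The alkyne `[CH:1]#[C:4]CC(C)C` carries a hydrogen on C1, while C4 bears the isobutyl group. Two bonds form, N8-C1 and N2-C4. The product `CC(C)C[c:4]1[cH:1][n:8](C)[n:6][n:2]1` holds a ring of five atoms: C1, C4, N2, N6 and N8. The step drawn here, read from left to right, is a 1,3-dipolar cycloaddition of an azide to an alkyne.

What height would one expect from these structures alone? The forecaster reasoned that the azide was an unactivated alkyl azide and that the alkyne had no conjugating or electron-withdrawing group. It reasoned that neither partner offered a strong donor-acceptor pairing. The forecaster pictured the distortion of the linear alkyne and azide toward the bent geometries of the ring as the main cost. The barrier should then lie somewhat above those of activated alkynes. The forecaster expected the step to release energy, since two pi bonds would be exchanged for two new sigma bonds. It also expected the new ring to add to that release. It thought that electronic energies would make the step look even more downhill.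

The level is ωB97M-V/def2-TZVP//B3LYP-D3(BJ)/def2-SVP in the gas phase, the energies are given in electronic energy and a barrier is counted from the separated molecules, unless something else is named. For the saddle point, the calculation gives a barrier that comes to 20.4 kcal/mol above the separated molecules, in electronic energy at ωB97M-V/def2-TZVP//B3LYP-D3(BJ)/def2-SVP in the gas phase. The blind forecast of 26.0 kcal/mol for the barrier in electronic energy above the separated molecules at ωB97M-V/def2-TZVP//B3LYP-D3(BJ)/def2-SVP in the gas phase was 5.6 kcal/mol too high.

Next come the other levels. Keeping the structures of the saddle point and of the minima on both sides as B3LYP-D3(BJ)/def2-SVP gave them, the barrier in electronic energy above the separated molecules in the gas phase is 14.8 kcal/mol at B3LYP-D3(BJ)/def2-SVP, 19.0 kcal/mol at B3LYP/6-31G(d), 18.5 kcal/mol at B3LYP-D3(BJ)/def2-TZVP, 18.6 kcal/mol at M06-2X/6-31G(d) and 20.4 kcal/mol at ωB97M-V/def2-TZVP. The level that supplied the geometries serves as the reference for three comparisons. In electronic energy in the gas phase, the change from B3LYP-D3(BJ)/def2-SVP to B3LYP/6-31G(d)//B3LYP-D3(BJ)/def2-SVP raises the barrier, counted from the separated molecules, by 4.2 kcal/mol. Likewise, in electronic energy in the gas phase, the change from B3LYP-D3(BJ)/def2-SVP to B3LYP-D3(BJ)/def2-TZVP//B3LYP-D3(BJ)/def2-SVP raises the barrier, counted from the separated molecules, by 3.7 kcal/mol. Finally on this point, in electronic energy in the gas phase, the change from B3LYP-D3(BJ)/def2-SVP to M06-2X/6-31G(d)//B3LYP-D3(BJ)/def2-SVP raises the barrier, counted from the separated molecules, by 3.8 kcal/mol.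

Where does the step lead? The step ends in a -71.0 kcal/mol reaction energy between the minima at the two ends of the path, in electronic energy at ωB97M-V/def2-TZVP//B3LYP-D3(BJ)/def2-SVP in the gas phase. The same path shows a -69.7 kcal/mol reaction energy between the minima at the two ends of the path, in electronic energy at B3LYP-D3(BJ)/def2-SVP in the gas phase. The step delivers a -75.1 kcal/mol reaction energy between the separate, relaxed molecules of the two sides, in electronic energy at ωB97M-V/def2-TZVP//B3LYP-D3(BJ)/def2-SVP in the gas phase. The blind forecast of -60.0 kcal/mol for the reaction energy in electronic energy between the separate, relaxed molecules of the two sides at ωB97M-V/def2-TZVP//B3LYP-D3(BJ)/def2-SVP in the gas phase was 15.1 kcal/mol too high.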